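Note to self, structures first. The nitrile ylide `CC[C:5]#[N+:3][CH2-:7]` has an ethyl group on C5 and two hydrogens on C7; the formal plus charge sits on N3 between them, the formal minus charge on C7. The nitrile `CN(C)C(=O)[C:6]#[N:9]` has a dimethylamide group, attached through its carbonyl carbon, on C6, and C6 is triple-bonded to N9, which carries no substituent. The whole step as drawn: `CC[C:5]#[N+:3][CH2-:7].CN(C)C(=O)[C:6]#[N:9]>>CC[C:5]1=[N:3][CH2:7][N:9]=[C:6]1C(=O)N(C)C`. The step drawn here, read from left to right, is a 1,3-dipolar cycloaddition of a nitrile ylide to a nitrile. The product `CC[C:5]1=[N:3][CH2:7][N:9]=[C:6]1C(=O)N(C)C` is one neutral molecule with a five-membered ring of three carbons and two nitrogens. Two bonds are new on the product side: C5-C6 joins the two carbons that carry the substituents, and C7-N9 joins the methylene carbon of the ylide to the nitrile nitrogen. No atom leaves its partner. What is gone is bond multiplicity: C6-N9, triple on the left, is drawn double on the right, and the carbon-nitrogen triple bond of the ylide is drawn double as well. Both formal charges are gone too. C7 ends as a ring methylene carbon flanked by two nitrogens. Only the level of the energy changes: the geometries are those of B3LYP-D3(BJ)/def2-SVP; electronic energies in the gas phase are used throughout; each reaction energy is taken between the separate, relaxed molecules of the two sides. For this step the calculation gives a reaction energy of -66.4 kcal/mol at B3LYP-D3(BJ)/def2-SVP and of -69.3 kcal/mol at ωB97M-V/def2-TZVP; that is a shift of -2.9 kcal/mol. Among the 39 steps counted for this class, the median shift is -2.9 kcal/mol, with eight of ten between -3.7 kcal/mol and -2.3 kcal/mol; this step is among those counted and lies inside that span. As to a further step of the class, the class's rule gives its reaction energy at ωB97M-V/def2-TZVP as the one at B3LYP-D3(BJ)/def2-SVP less 2.9 kcal/mol, give or take 0.8 kcal/mol, that span's farthest reach from its median; the margin is on the shift between the two levels alone, not on how accurate either level is. Worked on this step, -66.4 kcal/mol less 2.9 kcal/mol makes -69.3 kcal/mol: the value at ωB97M-V/def2-TZVP, to the tenth.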